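Two cyclic ketones stand side by side in this case, `CC1=C[C@H](C)C(=O)C1` and `C[C@H]1C=C(C=O)CC1=O`, and each gives up carbon monoxide in one reaction, drawn for the first as `C[C:5]1=[CH:4][C@H:3](C)[C:9](=[O:8])[CH2:2]1>>C[C:5](/[CH:4]=[CH:3]/C)=[CH2:2].[C-:9]#[O+:8]`. Each is a five-membered ring. The carbonyl carbon C9 is bonded to C2 and C3, C3 carries a methyl group, and C4 and C5 share the ring double bond. Two bonds break, C2-C9 and C3-C9, and O8 departs with C9 as C9-O8 goes from a double to a triple bond. In the open diene that remains, C3-C4 and C5-C2 are double bonds and C4-C5 is a single bond. The one difference is the group on C5: a methyl group in the methyl member and a formyl group in the formyl member. C5 holds neither of the bonds that break. It is the neighbour of C2, one of the two carbons bonded to C9.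

From these structures one would expect the electrons of the two breaking bonds to flow into the growing diene. A group able to accept that density should then help the transition state more than the closed reactant. The forecaster judged the formyl group to be such an acceptor and pictured its conjugation extending through the forming diene. The forecaster thought the methyl group would offer weak help at most. It expected the formyl member to have the lower barrier by a moderate margin since the group would sit on an internal diene carbon.

Barriers are counted from the reactant at its lowest located minimum; unless something else is named they are given in electronic energy, in the gas phase, at ωB97M-V/def2-TZVP//B3LYP-D3(BJ)/def2-SVP. The blind forecast that the formyl member would have the lower barrier holds: the barrier in electronic energy above the reactant at its lowest located minimum at ωB97M-V/def2-TZVP//B3LYP-D3(BJ)/def2-SVP in the gas phase for the methyl member, 55.6 kcal/mol, is higher than that for the formyl member, 52.9 kcal/mol. On the size of the gap, the blind forecast of 2.5 kcal/mol for the gap by which the formyl member would lie below the other, both barriers taken in electronic energy above the reactant at its lowest located minimum at ωB97M-V/def2-TZVP//B3LYP-D3(BJ)/def2-SVP in the gas phase, came out 0.2 kcal/mol too small, which counts as a hit. With formyl in place of methyl on C5, the barrier in electronic energy above the reactant at its lowest located minimum at ωB97M-V/def2-TZVP//B3LYP-D3(BJ)/def2-SVP in the gas phase of the methyl member lies 2.7 kcal/mol above that of the formyl member. From the geometry calculation itself, the barrier in electronic energy above the reactant at its lowest located minimum at B3LYP-D3(BJ)/def2-SVP in the gas phase for the methyl member, 52.8 kcal/mol, is higher than that for the formyl member, 49.6 kcal/mol.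

The two transition states come next, and the bond orders are of Wiberg's kind, in the IAO basis and the charges are IAO charges, at B3LYP-D3(BJ)/def2-SVP. The group stands on C5, the neighbour of C2. The next bond to ask about is C2-C9. The share of its change in bond order that C2-C9 has made at the transition state of the methyl member, 57%, is larger than that at the transition state of the formyl member, 47%. The other bond that breaks is C3-C9. The share of its change in bond order that C3-C9 has made at the transition state of the methyl member, 60%, is smaller than that at the transition state of the formyl member, 71%. Taking each member on its own, at the transition state of the methyl member, C3-C9 and C2-C9 are about equally far along, whereas at the transition state of the formyl member, C2-C9 is less advanced than C3-C9.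

Then the charges on the carbons bonded to C9. The charge on C2 at the transition state of the methyl member, -0.29 e, is more negative than that at the transition state of the formyl member, -0.25 e, and the charge on C3 at the transition state of the formyl member, -0.10 e, and that at the transition state of the methyl member, -0.10 e, are about the same. C9 itself carries a charge of 0.20 e on C9 at the transition state of the methyl member, and in the other member it carries a charge of 0.22 e on C9 at the transition state of the formyl member. Along the path, the transition state is central in both members. Where the step ends, the reaction energy in electronic energy between the separate, relaxed molecules of the two sides at ωB97M-V/def2-TZVP//B3LYP-D3(BJ)/def2-SVP in the gas phase for the formyl member, 24.5 kcal/mol, and that for the methyl member, 23.7 kcal/mol, are about the same.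

Does the share of change made by C3-C9 go along with the barrier here?

In this pair the lower barrier in electronic energy above the reactant at its lowest located minimum at ωB97M-V/def2-TZVP//B3LYP-D3(BJ)/def2-SVP in the gas phase goes with the larger share of its change in bond order that C3-C9 has made at the transition state.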